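`[CH2:9]=[CH2:3].C[O:6]/[C:4](=C/N)[OH:2]`

Four bonds carry this reaction. C9-H2 forms and C3-O6 forms; H2-O2 breaks and O6-C4 breaks. The partners are ethene, `[CH2:9]=[CH2:3]`, and the enol `C[O:6]/[C:4](=C/N)[OH:2]`. In the enol, the carbon C4 bears both the hydroxyl oxygen O2 with its hydrogen H2 and the methoxy oxygen O6. The products are the ether `C[O:6][CH2:3][CH3:9]` and the ketene `NC=[C:4]=[O:2]`.

What does the drawing demand of the remaining bonds? C4-O2 rises to a double bond, and C3-C9 drops to a single bond. The hydrogen H2 passes from O2 to C9, and the methoxy oxygen O6 passes from C4 to C3. At the transition state the reacting atoms form a ring of six atoms: C9, C3, O6, C4, O2 and H2.

Three things are open. Where on the path does the transition state lie? How high is it? And do the four bonds change as one group, or does one of them keep its own pace?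

Two conventions are needed for what comes next. For the measure of bonding, bond orders are Wiberg bond orders in the IAO basis. For the energies, what follows is electronic energy at B3LYP-D3(BJ)/def2-SVP in the gas phase wherever nothing else is named, with each barrier counted from the complex of the two partners.

Where do the atoms of the ring stand at the reactant end of the path? Look at the two contacts from the enol to ethene and at the two bonds of the enol that are to go: at 1% of the stretch of the path in which the bonds change the electronic energy at B3LYP-D3(BJ)/def2-SVP in the gas phase is 16.1 kcal/mol above the complex of the two partners, with C9-H2 at 1.86 Å (bond order 0.07), C3-O6 at 2.18 Å (0.08), H2-O2 at 0.99 Å (0.77), O6-C4 at 1.38 Å (0.97).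

Where is the top? According to the calculation, the transition state lies at 26% of the stretch of the path in which the bonds change. As for its character, judged by how far the bond changes have come, the transition state is central.

How high is the top? The path itself shows a barrier of 42.4 kcal/mol in electronic energy above the complex of the two partners at B3LYP-D3(BJ)/def2-SVP in the gas phase. A single-point energy on the same geometries yields a barrier of 47.7 kcal/mol in electronic energy above the complex of the two partners at ωB97M-V/def2-TZVP//B3LYP-D3(BJ)/def2-SVP in the gas phase.

What does the hydrogen do on its way across? It has one bond to give up and one to take on. For the bond it takes on, C9-H2 is half changed at 24% of the stretch of the path in which the bonds change, and for the bond it gives up, H2-O2 is half changed at 23% of that stretch. The computed sequence for this pair is plain: along the path H2-O2 and C9-H2 change together.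

What of the methoxy oxygen O6, which also has one bond to take on and one to give up? On the side of ethene, C3-O6 is half changed at 28% of the stretch of the path in which the bonds change. On the side of the enol carbon, O6-C4 is half changed at 53% of that stretch. For these two bonds of the oxygen, along the path C3-O6 changes before O6-C4.

How does the bond between O6 and C4 stand against the transfer of the hydrogen? Here along the path O6-C4 lags behind H2-O2, and along the path C9-H2 changes before O6-C4. At the top itself the same bond can be set against the hydrogen's old bond: at the transition state, O6-C4 is less advanced than H2-O2.

Does this spread cut the path into separate parts? In the calculation, along the path the bonds change in one stage.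

What remains is the product end, where the thing to look at is the distance between the ether oxygen and the ketene carbon, beside the two bonds that now hold the ether: at 99% of the stretch of the path in which the bonds change the electronic energy at B3LYP-D3(BJ)/def2-SVP in the gas phase is 7.4 kcal/mol above the complex of the two partners, with C9-H2 at 1.09 Å (bond order 0.94), C3-O6 at 1.43 Å (0.94), H2-O2 at 2.14 Å (0.01), O6-C4 at 2.10 Å (0.17).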